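Given the reaction `C1CC1[N+:4](=[CH2:9])[O-:1].CO/[CH:6]=[CH:2]/C#N>>CO[C@@H:6]1[O:1][N:4](C2CC2)[CH2:9][C@H:2]1C#N`, the forecaster thought at once about the polarization of the two molecules. As drawn, from left to right, this step is a 1,3-dipolar cycloaddition of a nitrone to an alkene. Partner A is `[CH2:9]=[N+:4]([O-:1])C1CC1`, which bears O1, N4 and C9, and partner B is `CO/[CH:6]=[CH:2]/C#N`, which bears C2 and C6.

The drawing can be read before anything else is asked of it. Partner A has N4 double-bonded to C9, with O1 and a cyclopropyl group also on N4; N4 carries the formal positive charge and O1 the formal negative one. Partner B has a double bond between C2 and C6; the cyano group stands on C2 and the methoxy group on C6. Two bonds form, C9-C2 and O1-C6, while C9-N4 drops to a single bond and C2-C6 drops to a single bond. The drawn product carries a five-membered ring with nitrogen and oxygen adjacent, and its methoxy and cyano groups stand on neighbouring carbons.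

The forecaster reasoned that C9 and C2 would be the two most strongly polarized termini. It expected the carbon-carbon bond to be further advanced for that reason, with the O1-C6 distance at the transition state left longer than the C9-C2 distance. The forecaster pictured the alkene as a system of intermediate reactivity, activated by the cyano group and deactivated by the methoxy group. It thought an unsubstituted nitrone carbon should make a fairly reactive dipole. The forecaster assumed a barrier in the range of a nitrone adding to an alkene with the cyano group alone, raised slightly by the methoxy group. The forecaster concluded that the transition state would be early, since the reaction should be strongly exothermic and both forming bonds should remain long.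

The discussion now turns to the calculation, beginning with the path. The path runs in one stage, and along the path C9-C2 and O1-C6 change together. The transition state treated here is the exo one, and its reacting atoms form a ring of five atoms.

At the carbon end of the new ring, the optimised structure has C9-C2 at 2.17 Å at the transition state. The forecast of 2.20 Å for C9-C2 proved 0.03 Å too long, which counts as a hit. On the oxygen side, the same structure has O1-C6 at 2.01 Å. The forecast of 2.40 Å for O1-C6 proved 0.39 Å too long. The guess that O1-C6 would be longer than C9-C2 at the transition state does not hold. The finished ring then has C9-C2 at 1.55 Å at the product end of the path and O1-C6 at 1.43 Å.

For the question of how far the bonds have come, by bond order is meant the Wiberg bond order in the IAO basis, by charge the IAO charge, at B3LYP-D3(BJ)/def2-SVP. The bond order of C9-C2 at the transition state, 0.39, and that of O1-C6, 0.39, are about the same. Among the bonds already in place, the saddle point carries a bond order of 1.38 for C9-N4 at the transition state, a bond order of 1.31 for C2-C6 and a bond order of 1.16 for N4-O1. Measured between the two ends of the path, C9-C2 has made 41% of its change in bond order, and O1-C6 has made 42% of its change in bond order. At the transition state, O1-C6 and C9-C2 are about equally far along, with a synchronicity of 1.00 at the transition state. On average the two forming bonds stand at 41% of their change in bond order at the transition state. The blind forecast that the transition state would be early does not hold: this is a central transition state.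

The charges on the termini of partner A can be set side by side. At C9 the path opens with a charge of -0.26 e on C9 at the reactant end of the path and reaches a charge of -0.15 e on C9 at the transition state. At O1 it opens with a charge of -0.54 e on O1 at the reactant end of the path and reaches a charge of -0.45 e on O1 at the transition state. The partners as wholes carry a net charge of 0.01 e on partner A at the transition state and a net charge of -0.01 e on partner B at the transition state.

Energies remain. From here on, energies are given in enthalpy at ωB97M-V/def2-TZVP//B3LYP-D3(BJ)/def2-SVP in the gas phase and a barrier is counted from the separated molecules, unless something else is named. The price of reaching the saddle point begins with 16.1 kcal/mol of electronic energy to distort partner A into its transition-state shape at B3LYP-D3(BJ)/def2-SVP in the gas phase. Partner B demands 15.6 kcal/mol of electronic energy to distort partner B into its transition-state shape at B3LYP-D3(BJ)/def2-SVP in the gas phase. Against these stands an electronic interaction energy of -25.2 kcal/mol between the two distorted partners at the transition state at B3LYP-D3(BJ)/def2-SVP in the gas phase. Across the whole step, the calculation reports a reaction energy that comes to -33.0 kcal/mol between the separate, relaxed molecules of the two sides, in enthalpy at ωB97M-V/def2-TZVP//B3LYP-D3(BJ)/def2-SVP in the gas phase. For the climb itself there is first a 6.6 kcal/mol barrier above the separated molecules, in electronic energy at B3LYP-D3(BJ)/def2-SVP in the gas phase. On the convention of this discussion, the climb comes to an 11.9 kcal/mol barrier above the separated molecules, in enthalpy at ωB97M-V/def2-TZVP//B3LYP-D3(BJ)/def2-SVP in the gas phase. The blind forecast of 13.0 kcal/mol for the barrier in enthalpy above the separated molecules at ωB97M-V/def2-TZVP//B3LYP-D3(BJ)/def2-SVP in the gas phase proved 1.1 kcal/mol too high, which counts as a hit.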